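Methyl member: `C[CH:9]=[C:2]=O.COC(C[CH:5]=[O:1])OC>>COC(C[C@@H:5]1[C@@H:9](C)[C:2](=O)[O:1]1)OC`. Chloro member: `O=[C:2]=[CH:9]Cl.COC(C[CH:5]=[O:1])OC>>COC(C[C@@H:5]1[C@@H:9](Cl)[C:2](=O)[O:1]1)OC`. One class holds both reactions shown: taken from left to right as drawn, either one is a [2+2] cycloaddition of a ketene with a carbonyl compound to a beta-lactone.

Single change between the two: the methyl member has a methyl group on C9, the chloro member a chlorine atom there. Left-hand side, both reactions: two separate molecules. One is the ketene, with C2 in the middle, doubly bonded to C9 on one side and to its own oxygen on the other; C9 also bears one hydrogen and the changed group. The other is the aldehyde, the same molecule in both members, with C5 doubly bonded to O1 and a methylene linking C5 to a carbon that bears two methoxy groups. Right-hand side, both reactions: one molecule, a beta-lactone with a four-membered ring. Two bonds form, C9-C5 and C2-O1, and the ring closes through them, so it runs C5, C9, C2, O1. C9-C2 drops to a single bond, and C5-O1 drops to a single bond. Where the changed group sits: right on C9, an atom whose bonds change, on both sides. On the left that is the ketene end; on the right it is the ring carbon between C5 and C2.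

Either member's reaction energy is a difference between the separate, relaxed molecules of the two sides: right-hand side less left-hand side; reaction energies are ranked with their signs, the more negative being the lower, and not ranked at 1.0 kcal/mol or less apart; at neither level is a structure relaxed again: reactants and products stand as optimised at B3LYP-D3(BJ)/def2-SVP; what is compared throughout is the electronic reaction energy in the gas phase. At B3LYP-D3(BJ)/def2-SVP the methyl member shows a reaction energy of -35.8 kcal/mol, the chloro member one of -39.8 kcal/mol; the chloro member's reaction energy is the lower of the two, by 4.0 kcal/mol. At ωB97M-V/def2-TZVP the reaction energy of the methyl member is -36.5 kcal/mol and that of the chloro member -40.0 kcal/mol: a difference of 3.5 kcal/mol, and the chloro member lies lower. Run the chloro member's reaction forwards and the methyl member's backwards, on paper: the energy of that exchange is the chloro member's reaction energy less the methyl member's. On going from B3LYP-D3(BJ)/def2-SVP to ωB97M-V/def2-TZVP the reaction energy of the methyl member shifts by -0.7 kcal/mol, the one of the chloro member by -0.2 kcal/mol; the difference reads -4.0 kcal/mol at B3LYP-D3(BJ)/def2-SVP and -3.5 kcal/mol at ωB97M-V/def2-TZVP and so changes by 0.5 kcal/mol. For 461 pairs from 357 reactions of the class, 0.4 kcal/mol is the median size of a difference's change, 0.8 kcal/mol that of a reaction energy's shift; in eight pairs out of ten the change is 0.9 kcal/mol or less; ranking is possible at B3LYP-D3(BJ)/def2-SVP for 393 pairs: at ωB97M-V/def2-TZVP the ranking comes out the same in 382, opposite in none, too close to call in 11; this pair is part of that count. On a further pair from this class, the difference at B3LYP-D3(BJ)/def2-SVP serves as the estimate at ωB97M-V/def2-TZVP, to within 0.9 kcal/mol eight times out of ten; the lower member stays the lower in 382 of 393 pairs that can be ranked; one reaction energy alone shifts by 0.8 kcal/mol in the median, at least double the 0.4 kcal/mol of a difference; the counts compare one setting with the other and give no verdict on either level. The rule, applied to this pair, misses by 0.5 kcal/mol, within the 0.9 kcal/mol allowed; the chloro member stays the lower member, at B3LYP-D3(BJ)/def2-SVP and at ωB97M-V/def2-TZVP.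

How often such an estimate holds was counted on some computed cases of the class; for further cases it may hold less often.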